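Where between its two ends does the transition state of this step stand, and how high is it?

The step is `C[O:1][C:3][CH2:9]c1cccnc1>>C[O:1]/[CH:3]=[CH:9]/c1cccnc1`. The step drawn here, read from left to right, is a 1,2-shift of hydrogen in a singlet carbene.

What has to change? On the left, C3 is bonded only to O1 and C9, while C9 carries H9 and the pyridine ring. On the right, the former H9 sits on C3. So H9-C3 forms, H9-C9 breaks, and C9-C3 rises to a double bond.

What are the lengths of the two bonds to H9 at the ends of the path? The optimised structures have an H9-C9 distance of 1.11 Å at the reactant end of the path and an H9-C3 distance of 1.09 Å at the product end of the path.

And at the saddle point, with H9 between the two carbons? H9-C3 at the transition state, 1.32 Å, and H9-C9, 1.33 Å, are about the same.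

How far has each bond come in electronic terms? Throughout, the bond orders are of Wiberg's kind, in the IAO basis and the charges are IAO charges, at B3LYP-D3(BJ)/def2-SVP. H9-C3 has covered 47% of the way to its product bond order at the transition state, and H9-C9 has covered 52% of the way to its product bond order.

Where does this place the saddle point on the path? On average the two forming and breaking bonds stand at 49% of their change in bond order. This is a central transition state.

What happens to the other bonds at C3? The saddle point has a C9-C3 bond order of 1.39 at the transition state and an O1-C3 bond order of 1.21.

Which way does charge go as the hydrogen crosses? The hydrogen carries a charge of 0.12 e on H9 at the reactant end of the path and a charge of 0.23 e on H9 at the transition state. The carbon it leaves has a charge of -0.28 e on C9 at the reactant end of the path and a charge of -0.18 e on C9 at the transition state. The carbon it reaches has a charge of 0.00 e on C3 at the reactant end of the path and a charge of -0.11 e on C3 at the transition state.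

Does the path pause anywhere on the way? Along the path the bonds change in one stage.

That leaves the energy. Unless something else is named, an energy here is an electronic energy at ωB97M-V/def2-TZVP on geometries from B3LYP-D3(BJ)/def2-SVP in the gas phase, and a barrier is counted from the minimum at the reactant end of the path. The calculation gives a barrier in electronic energy above the minimum at the reactant end of the path at ωB97M-V/def2-TZVP//B3LYP-D3(BJ)/def2-SVP in the gas phase that comes to 20.5 kcal/mol.

Where does the step end? The path closes with a reaction energy of -49.4 kcal/mol in electronic energy between the minima at the two ends of the path at ωB97M-V/def2-TZVP//B3LYP-D3(BJ)/def2-SVP in the gas phase.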